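`C[C:6](=[C:8]=[NH:4])[CH:3]=[C:1]=N`

Let us begin with the ring of six atoms in which the bonds change: H4, N4, C8, C6, C3 and C1. Here is the reaction as we draw it on the board: `C[C:6](=[C:8]=[NH:4])[CH:3]=[C:1]=N>>[H]/N=[CH:1]\[CH:3]=[C:6](/C)[C:8]#[N:4]`. On the left stands an open chain. C6 carries the methyl group and is double-bonded to C8, and C8 is double-bonded to N4, which holds H4. On its other side C6 is joined by a single bond to C3, C3 is double-bonded to C1, and C1 is double-bonded to a nitrogen without a label. On the right, the former H4 stands on C1, N4 is the nitrogen of a cyano group on C6, and the chain has a double bond between C6 and C3.

Reading the two drawings against each other, we see that H4 has moved from N4 to C1, across the ring. C1-H4 forms and N4-H4 breaks. Along the backbone, C8-N4 rises to a triple bond, C6-C8 drops to a single bond, C6-C3 rises to a double bond, and C3-C1 drops to a single bond. So six bonds change: one forms, one breaks and four change their order.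

That leaves three things open. How high does the path climb? Where along the stretch of bond change does the transition state lie? And the two bonds to H4: do they change together, or one after the other?

Before we walk the path we fix our conventions. The level is B3LYP-D3(BJ)/def2-SVP in the gas phase and the energies are given in electronic energy, unless something else is named; a barrier is counted from the minimum at the reactant end of the path. The charges are IAO charges and the bond orders are of Wiberg's kind, in the IAO basis.

We walk from the reactant end of the path, with our eyes on H4 and its two neighbours, N4 and C1. At 2% of the stretch of the path in which the bonds change the electronic energy at B3LYP-D3(BJ)/def2-SVP in the gas phase is 54.0 kcal/mol above the minimum at the reactant end of the path, with C1-H4 at 2.13 Å (bond order 0.04), N4-H4 at 1.04 Å (0.82).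

Now for the place of the saddle point on the stretch. The transition state lies at 27% of the stretch of the path in which the bonds change. At that place we read the same two distances from H4 again. At 27% of the stretch of the path in which the bonds change the electronic energy at B3LYP-D3(BJ)/def2-SVP in the gas phase is 72.8 kcal/mol above the minimum at the reactant end of the path, with C1-H4 at 1.56 Å (bond order 0.37), N4-H4 at 1.40 Å (0.44). Judged by how far the bond changes have come, the transition state is central.

What is the height of that saddle point? The calculation gives a barrier in electronic energy above the minimum at the reactant end of the path at B3LYP-D3(BJ)/def2-SVP in the gas phase that comes to 72.8 kcal/mol. Right beside it we write a barrier in electronic energy above the minimum at the reactant end of the path at ωB97M-V/def2-TZVP//B3LYP-D3(BJ)/def2-SVP in the gas phase that comes to 76.1 kcal/mol.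

Now the two bonds to H4. Along the path N4-H4 and C1-H4 change together. We mark each of the two on the path. N4-H4 reaches half of its change at 27% of the stretch of the path in which the bonds change. C1-H4 reaches half of its change at 30% of that stretch.

We go on along the path to one more place on the stretch, and we read the two distances from H4 once again. At 96% of the stretch of the path in which the bonds change the electronic energy at B3LYP-D3(BJ)/def2-SVP in the gas phase is 42.5 kcal/mol above the minimum at the reactant end of the path, with C1-H4 at 1.12 Å (bond order 0.85), N4-H4 at 2.32 Å (0.03). The point at 96% of that stretch is not the path's end: its energy stands 68.6 kcal/mol above the minimum at the product end of the path. The step as a whole has a reaction energy of -26.1 kcal/mol in electronic energy between the minima at the two ends of the path at B3LYP-D3(BJ)/def2-SVP in the gas phase.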